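Question: for the addition of `[O-:8][N+:2]#[C:4]c1ccc(F)cc1` to `[CH2:7]=[C:3](C)C`, follow the bond changes along the computed path and state where the transition state lies and how high the barrier is.

Answer. The bonds to be made are C4-C7 and O8-C3, both new bonds. Nothing is broken outright. C4-N2 is drawn triple in the reactant and drops to a double bond in the product, and C7-C3 is drawn double in the alkene and drops to a single bond. The labelled equation shows the bookkeeping: `Fc1ccc([C:4]#[N+:2][O-:8])cc1.C[C:3](C)=[CH2:7]>>C[C:3]1(C)[O:8][N:2]=[C:4](c2ccc(F)cc2)[CH2:7]1`. C4 bears the fluorophenyl ring and is joined to N2, which carries the formal positive charge. O8, with the formal negative charge, sits at the other end of the three-atom unit. In the alkene, C7 is the methylene end and C3 bears the two methyl groups. So the methylene carbon goes to the carbon end of the three-atom unit, and the oxygen goes to the carbon with the two methyl groups. The product `C[C:3]1(C)[CH2:7][C:4](c2ccc(F)cc2)=[N:2][O:8]1` holds a ring of five atoms made of C3, O8, N2, C4 and C7.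

Three questions are open. How does the energy run as the two contacts close? Where on the path does the transition state lie? How high is the barrier?

Two conventions are needed for the answer. On the bonds, by bond order is meant the Wiberg bond order in the IAO basis, by charge the IAO charge. On the energies, what follows is electronic energy at B3LYP-D3(BJ)/def2-SVP in the gas phase wherever nothing else is named, with each barrier counted from the complex of the two partners.

The walk starts at the reactant end, and the things to look at there are the two gaps between the partners. The calculation finds that at 4% of the stretch of the path in which the bonds change the electronic energy at B3LYP-D3(BJ)/def2-SVP in the gas phase is 10.8 kcal/mol above the complex of the two partners, with C4-C7 at 2.54 Å (bond order 0.07), O8-C3 at 2.66 Å (0.05).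

The next thing to ask is whether the two new bonds change in separate phases. On this, along the path the bonds change in one stage. For each bond a midpoint of its change is available: C4-C7 is half changed at 42% of the stretch of the path in which the bonds change, and O8-C3 is half changed at 56% of that stretch.

Now to the position of the saddle point, where the reacting atoms form a ring of five atoms. On the computed path the transition state lies at 29% of that stretch, and judged by how far the bond changes have come, the transition state is early.

Beyond the saddle point the same two distances and their bond orders are the quantities to read again, along with the energy. Here at 51% of the stretch of the path in which the bonds change the electronic energy at B3LYP-D3(BJ)/def2-SVP in the gas phase is 8.2 kcal/mol above the complex of the two partners, with C4-C7 at 1.95 Å (bond order 0.64), O8-C3 at 2.22 Å (0.39).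

The remaining question is the height of the barrier. The path's own level gives a barrier in electronic energy above the complex of the two partners at B3LYP-D3(BJ)/def2-SVP in the gas phase that comes to 15.2 kcal/mol. A single-point evaluation on the same geometries yields a barrier in electronic energy above the complex of the two partners at ωB97M-V/def2-TZVP//B3LYP-D3(BJ)/def2-SVP in the gas phase that comes to 17.9 kcal/mol.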